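I start with the drawing: `c1cc([C:9](c2ccncc2)=[CH:7][CH2:2][N:5]=[N+:1]=[N-:8])ccn1>>c1cc([C:9](c2ccncc2)([N:8]=[N+:1]=[N-:5])[CH:7]=[CH2:2])ccn1`. On the left, C9 carries two pyridine rings, each joined through the ring carbon opposite its nitrogen, and C9 is double-bonded to C7. C7 bears one hydrogen and is joined to C2. C2 is a methylene carbon, and it bears the azide chain at N5. N5 is bonded to N1, and N1 is bonded to the terminal N8. On the right, C9 carries both rings and also the azide chain, now through N8. C7 and C2 make a vinyl group, with C2 as the methylene end.

Now I do the bookkeeping. N8-C9 forms. N5-C2 breaks. C2-C7 rises to a double bond. C7-C9 drops to a single bond. N1 stays in the centre of the azide chain, and the chain is attached by its other end. C9 goes from three neighbours to four.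

The step drawn here, read from left to right, is a [3,3]-sigmatropic shift of an allylic azide (Winstein rearrangement).

Next I set out what is open. How high is the saddle point between these two structures? From where is that height counted? How far does the number move with the level of theory on unchanged geometries? What does a continuum solvent do to it? And where does the step end in energy?

I fix the convention before any number: energies are given in electronic energy at ωB97M-V/def2-TZVP//B3LYP-D3(BJ)/def2-SVP in the gas phase, unless something else is named, and a barrier is counted from the reactant at its lowest located minimum. I take the height straight away. The saddle point carries a barrier in electronic energy above the reactant at its lowest located minimum at ωB97M-V/def2-TZVP//B3LYP-D3(BJ)/def2-SVP in the gas phase that comes to 29.3 kcal/mol in the calculation.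

That settles one zero. The path itself opens from a minimum at its reactant end, and that is a starting point of its own. From there I write down a barrier in electronic energy above the minimum at the reactant end of the path at ωB97M-V/def2-TZVP//B3LYP-D3(BJ)/def2-SVP in the gas phase that comes to 29.4 kcal/mol.

I turn to the levels and keep the structures as they are. On the geometries optimised at B3LYP-D3(BJ)/def2-SVP, the saddle point's and those of the minima on both sides, the barrier in electronic energy above the reactant at its lowest located minimum in the gas phase comes to 26.6 kcal/mol at B3LYP-D3(BJ)/def2-SVP, 24.8 kcal/mol at B3LYP-D3(BJ)/def2-TZVP, 29.8 kcal/mol at M06-2X/6-31G(d) and 29.3 kcal/mol at ωB97M-V/def2-TZVP. I note each shift in turn. Set against B3LYP-D3(BJ)/def2-SVP, B3LYP-D3(BJ)/def2-TZVP//B3LYP-D3(BJ)/def2-SVP lowers the barrier, counted from the reactant at its lowest located minimum, by 1.8 kcal/mol, both in electronic energy in the gas phase. Set against B3LYP-D3(BJ)/def2-SVP, M06-2X/6-31G(d)//B3LYP-D3(BJ)/def2-SVP raises the barrier, counted from the reactant at its lowest located minimum, by 3.2 kcal/mol, both in electronic energy in the gas phase.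

The solvent comes last, and I take one solvent at a time. In the calculation, going from the gas phase to a conductor-like polarizable continuum model of acetonitrile at B3LYP-D3(BJ)/def2-SVP, in electronic energy, moves the barrier, counted from the reactant at its lowest located minimum, by 0.6 kcal/mol, which counts as about the same, and going from the gas phase to the SMD (solvation model based on density) continuum model of acetonitrile at B3LYP-D3(BJ)/def2-SVP, in electronic energy, moves the barrier, counted from the reactant at its lowest located minimum, by 0.5 kcal/mol, which counts as about the same. For the second solvent, going from the gas phase to a conductor-like polarizable continuum model of toluene at B3LYP-D3(BJ)/def2-SVP, in electronic energy, moves the barrier, counted from the reactant at its lowest located minimum, by 0.3 kcal/mol, which counts as about the same, and going from the gas phase to the SMD (solvation model based on density) continuum model of toluene at B3LYP-D3(BJ)/def2-SVP, in electronic energy, moves the barrier, counted from the reactant at its lowest located minimum, by 0.1 kcal/mol, which counts as about the same.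

Where does the step lead? I note a reaction energy in electronic energy between the minima at the two ends of the path at B3LYP-D3(BJ)/def2-SVP in the gas phase that comes to 7.4 kcal/mol. I finish with a reaction energy in electronic energy between the minima at the two ends of the path at ωB97M-V/def2-TZVP//B3LYP-D3(BJ)/def2-SVP in the gas phase that comes to 5.1 kcal/mol.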